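`CC(=O)O[C:2]([CH:9]=[CH2:6])=[CH2:8].C[N:7]=[O:3]>>CC(=O)O[C:2]1=[CH:9][CH2:6][O:3][N:7](C)[CH2:8]1`

`C[C:2]([CH:9]=[CH2:6])=[CH2:8].C[N:7]=[O:3]>>C[C:2]1=[CH:9][CH2:6][O:3][N:7](C)[CH2:8]1`

One class holds both reactions shown: taken from left to right as drawn, either one is a hetero-Diels-Alder reaction of a diene with a heterodienophile.

One group separates the two: the acetoxy member has an acetoxy group on C2, and the methyl member has a methyl group there. On the left-hand side of each reaction stand two molecules. One is a diene, its four carbons in the chain C8, C2, C9, C6, with double bonds C8-C2 and C9-C6. The other, the same in both members, is nitrosomethane, with a double bond N7-O3. On the right-hand side stands one molecule, a ring of six atoms: C2, C9, C6, O3, N7, C8. The right-hand side has two bonds that the left-hand side lacks: C8-N7 forms and C6-O3 forms. C8-C2 drops to a single bond, C9-C6 drops to a single bond, and N7-O3 drops to a single bond. C2-C9 rises to a double bond. The changed group is attached to C2 on both sides. C2 is itself an atom whose bonds change, and it is next to C8, which takes the new bond to N7. C6, the other carbon with a new bond, lies two bonds from C2.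

Two reaction energies within 1.0 kcal/mol of each other are too close to call; otherwise the more negative one is named as the lower; one definition serves both members: right-hand side less left-hand side, taken between the separate, relaxed molecules of the two sides; reactants and products keep the structures optimised at B3LYP-D3(BJ)/def2-SVP, at whichever level their energy is computed; what is compared throughout is the electronic reaction energy in the gas phase.

At B3LYP-D3(BJ)/def2-SVP the acetoxy member shows a reaction energy of -34.4 kcal/mol, the methyl member one of -37.2 kcal/mol: a difference of 2.8 kcal/mol, and the methyl member lies lower.

The acetoxy member's reaction energy at B3LYP-D3(BJ)/def2-TZVP amounts to -27.8 kcal/mol, the methyl member's to -29.8 kcal/mol, so that the methyl member lies 2.0 kcal/mol lower.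

Subtracting the acetoxy member's reaction energy from the methyl member's gives the energy of a formal exchange: the methyl member's reaction forwards, the acetoxy member's backwards.

The acetoxy member's reaction energy shifts by +6.6 kcal/mol between B3LYP-D3(BJ)/def2-SVP and B3LYP-D3(BJ)/def2-TZVP; the methyl member's shifts by +7.4 kcal/mol; that takes the difference from -2.8 kcal/mol to -2.0 kcal/mol: a change of 0.8 kcal/mol.

The count for this class covers 527 pairs built from 530 reactions: this change of level shifts a reaction energy by 6.7 kcal/mol and the difference within a pair by 0.4 kcal/mol, median sizes; in eight pairs out of ten the difference changes by at most 1.0 kcal/mol; 381 pairs can be ranked at B3LYP-D3(BJ)/def2-SVP, and at B3LYP-D3(BJ)/def2-TZVP the ranking is unchanged in 360, reversed in 2 and lost, as too close, in 19; this pair was itself counted.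

For one more pair from the class, take the difference at B3LYP-D3(BJ)/def2-TZVP to be its value at B3LYP-D3(BJ)/def2-SVP: within 1.0 kcal/mol of that value eight times out of ten; the ranking is kept in 360 of 381 ranked pairs; the 0.4 kcal/mol of a difference compares with 6.7 kcal/mol for a reaction energy on its own: at least double; what is measured is the change of level, not the error of either level.

This pair's own difference changes by 0.8 kcal/mol between the two settings, within the rule's 1.0 kcal/mol; the ranking is the same both times: the methyl member lies lower at B3LYP-D3(BJ)/def2-SVP and at B3LYP-D3(BJ)/def2-TZVP.

How often such an estimate holds was counted on some computed cases of the class; for further cases it may hold less often.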